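`O=[C:8](CCO)[O:7][CH3:3]`

Four atoms make up the ring in which everything happens: C3, H3, C8 and O7. In the reactant `O=[C:8](CCO)[O:7][CH3:3]` three of its sides are already bonds. The methyl carbon C3 carries H3 and is joined to the ester oxygen O7, and O7 is joined to the carbonyl carbon C8. The fourth side, between C8 and H3, is open.

The products are `[O:7]=[CH2:3]` and `O=[CH:8]CCO`. Reading one side of the equation against the other gives the list of changes. C8-H3 forms, so the open side of the ring closes. C3-H3 breaks, and O7-C8 breaks. C3-O7 rises to a double bond and stays behind in the small product. The hydroxyethyl chain on C8 and the carbonyl oxygen on C8 are drawn the same on both sides.

Three things are open. Where do the atoms of the ring stand at points along the way, and what does each point cost? How high is the top? Does the new bond to C8 keep pace with the loss of the oxygen from C8?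

Two conventions are needed for what comes next. For the energies, unless something else is named, an energy here is an electronic energy at B3LYP-D3(BJ)/def2-SVP in the gas phase, and a barrier is counted from the minimum at the reactant end of the path. For the bonds, bond orders are Wiberg bond orders in the IAO basis.

The place to look at the reactant end of the path is the pair of bonds at C8, the one to the oxygen and the one that is to come from the hydrogen, with the bond of that hydrogen to C3 beside them. In the calculation, at 25% of the stretch of the path in which the bonds change the electronic energy at B3LYP-D3(BJ)/def2-SVP in the gas phase is 40.2 kcal/mol above the minimum at the reactant end of the path, with C8-H3 at 1.98 Å (bond order 0.02), C3-H3 at 1.12 Å (0.91), O7-C8 at 1.62 Å (0.76).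

How high is the top of the path? The computed profile has a barrier of 80.8 kcal/mol in electronic energy above the minimum at the reactant end of the path at B3LYP-D3(BJ)/def2-SVP in the gas phase. A single-point energy on the same geometries yields a barrier of 82.4 kcal/mol in electronic energy above the minimum at the reactant end of the path at ωB97M-V/def2-TZVP//B3LYP-D3(BJ)/def2-SVP in the gas phase.

Where along the path does this top lie? According to the calculation, the transition state lies at 62% of the stretch of the path in which the bonds change.

Now the question of pace at C8, where one partner leaves and another arrives. As for these two bonds, along the path C8-H3 lags behind O7-C8.

What remains is the product end of the path. The things to look at there are the distance between the two fragments across O7 and C8, the hold of C8 on its new hydrogen, and what is left between that hydrogen and C3. In the optimised path, at 95% of the stretch of the path in which the bonds change the electronic energy at B3LYP-D3(BJ)/def2-SVP in the gas phase is 59.3 kcal/mol above the minimum at the reactant end of the path, with C8-H3 at 1.14 Å (bond order 0.82), C3-H3 at 1.93 Å (0.05), O7-C8 at 2.18 Å (0.08).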